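Notes on `CO[c:9]1[cH:6][cH:1]o[cH:4]1.c1coc(C[CH:2]=[O:5])c1>>CO[C:9]1=[CH:6][C@@H:1]2O[C@H:4]1[O:5][C@@H:2]2Cc1ccco1`. Left partner: a furan ring with a methoxy group on C9. C4 sits next to C9, C6 lies between C9 and C1, and C1 and C4 are the two ring carbons bonded to the ring oxygen. Right partner: an aldehyde, with C2 double-bonded to O5 and C2 carrying a methylene that leads to a second furan ring.

The step drawn here, read from left to right, is a hetero-Diels-Alder reaction of a diene with a heterodienophile.

Two bonds form, C1-C2 and C4-O5. Reading the product: C2-O5 drops to a single bond, C6-C9 rises to a double bond, and C1-C6 and C9-C4 drop to single bonds. In the product C4 carries two oxygens, the ring oxygen and O5. The transition state here is endo, and the reacting atoms form a ring of six atoms.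

How high should the climb be from the structures alone? The forecaster reasoned that a carbonyl partner would be a poorer one than an alkene and that the furan ring would be a reluctant diene. It reasoned that the methoxy group would help by raising the diene orbital energy and that an aldehyde would be the most reactive kind of carbonyl. The forecaster judged that these factors would balance out in the barrier. For the energy of the whole step, the forecaster reasoned that trading two pi bonds for two sigma bonds would be favourable. It expected the lost furan stabilization and the bicyclic frame to take back much of that gain. The forecaster thought the acetal link at C4 would add some stabilization.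

Now the calculation. For everything below, unless something else is named, an energy here is an electronic energy at ωB97M-V/def2-TZVP on geometries from B3LYP-D3(BJ)/def2-SVP in the gas phase and a barrier is counted from the separated molecules. The saddle point stands at a barrier of 21.9 kcal/mol above the separated molecules, in electronic energy at ωB97M-V/def2-TZVP//B3LYP-D3(BJ)/def2-SVP in the gas phase. The blind forecast of 23.0 kcal/mol for the barrier in electronic energy above the separated molecules at ωB97M-V/def2-TZVP//B3LYP-D3(BJ)/def2-SVP in the gas phase proved 1.1 kcal/mol too high, which counts as a hit.

Now the other starting point, the pair already sitting together as a complex. The same saddle point stands at a barrier of 28.5 kcal/mol above the complex of the two partners, in electronic energy at ωB97M-V/def2-TZVP//B3LYP-D3(BJ)/def2-SVP in the gas phase. The geometry level has its own distance between the two zeros. Counted from the complex of the two partners the barrier in electronic energy at B3LYP-D3(BJ)/def2-SVP in the gas phase is 7.6 kcal/mol higher than counted from the separated molecules. The depth of the complex is no sharp number here: in a double-zeta basis close partners borrow each other's basis functions, and that lowers both the complex and the transition state by a few kcal/mol against the separated molecules.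

Next the level of theory. With the saddle point and the minima on both sides kept as optimised at B3LYP-D3(BJ)/def2-SVP, the barrier in electronic energy above the separated molecules in the gas phase comes to 20.3 kcal/mol at B3LYP-D3(BJ)/def2-SVP, 21.7 kcal/mol at M06-2X/6-311+G(d,p), 22.4 kcal/mol at ωB97X-D/6-311+G(d,p), 21.7 kcal/mol at ωB97X-D/def2-SVP and 21.9 kcal/mol at ωB97M-V/def2-TZVP. Shift by shift, in electronic energy in the gas phase, the change from B3LYP-D3(BJ)/def2-SVP to M06-2X/6-311+G(d,p)//B3LYP-D3(BJ)/def2-SVP raises the barrier, counted from the separated molecules, by 1.4 kcal/mol. Then in electronic energy in the gas phase, the change from B3LYP-D3(BJ)/def2-SVP to ωB97X-D/6-311+G(d,p)//B3LYP-D3(BJ)/def2-SVP raises the barrier, counted from the separated molecules, by 2.1 kcal/mol. The last shift: in electronic energy in the gas phase, the change from B3LYP-D3(BJ)/def2-SVP to ωB97X-D/def2-SVP//B3LYP-D3(BJ)/def2-SVP raises the barrier, counted from the separated molecules, by 1.4 kcal/mol.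

Continuum media come at the end of this list. At B3LYP-D3(BJ)/def2-SVP, in electronic energy, a conductor-like polarizable continuum model of acetonitrile in place of the gas phase moves the barrier, counted from the separated molecules, by 0.9 kcal/mol: the two values count as about the same. At B3LYP-D3(BJ)/def2-SVP, in electronic energy, the SMD (solvation model based on density) continuum model of acetonitrile in place of the gas phase moves the barrier, counted from the separated molecules, by 0.6 kcal/mol: the two values count as about the same. At B3LYP-D3(BJ)/def2-SVP, in electronic energy, a conductor-like polarizable continuum model of toluene in place of the gas phase moves the barrier, counted from the separated molecules, by 0.4 kcal/mol: the two values count as about the same. At B3LYP-D3(BJ)/def2-SVP, in electronic energy, the SMD (solvation model based on density) continuum model of toluene in place of the gas phase moves the barrier, counted from the separated molecules, by 0.4 kcal/mol: the two values count as about the same.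

Now where the step leads. The step ends with a reaction energy that comes to 4.1 kcal/mol between the minima at the two ends of the path, in electronic energy at ωB97M-V/def2-TZVP//B3LYP-D3(BJ)/def2-SVP in the gas phase. The same path shows a reaction energy that comes to 9.8 kcal/mol between the minima at the two ends of the path, in electronic energy at B3LYP-D3(BJ)/def2-SVP in the gas phase. The reaction has a reaction energy that comes to -6.4 kcal/mol between the separate, relaxed molecules of the two sides, in electronic energy at ωB97M-V/def2-TZVP//B3LYP-D3(BJ)/def2-SVP in the gas phase. The blind forecast of -9.0 kcal/mol for the reaction energy in electronic energy between the separate, relaxed molecules of the two sides at ωB97M-V/def2-TZVP//B3LYP-D3(BJ)/def2-SVP in the gas phase proved 2.6 kcal/mol too low.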